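How does this step run, bond by bond, and how high is its barrier: `CCC(=O)/[CH:9]=[S+:7]/[O-:3].C[C:1]#[C:4]Br>>CCC(=O)[C@@H:9]1[S:7][O:3][C:1](C)=[C:4]1Br`?

Begin with the bonds. Two bonds form, C9-C4 and O3-C1. C9-S7 drops to a single bond, and C4-C1 is triple on the left and double on the right. C9 carries a hydrogen and the carbonyl group, C4 the bromine and C1 the methyl group. The product is a five-membered ring.

The step drawn here, read from left to right, is a 1,3-dipolar cycloaddition of a sulfine (a thiocarbonyl oxide) to an alkyne. This sulfine has two forms, and this step starts from the one with the larger group on carbon across from the oxygen; its barrier and reaction energy count from that form alone. Partner A is `CCC(=O)/[CH:9]=[S+:7]/[O-:3]`, which bears O3, S7 and C9, and partner B is `C[C:1]#[C:4]Br`, which bears C1 and C4.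

Three questions stand open. Which partner gives electrons? Where on the path does the transition state lie? What does it cost to bend each partner into shape?

The transition state is s-trans: the carbonyl group on C9 has its oxygen on the side of its bond to C9 away from the double bond C9-S7. The optimised structure has lengths of 2.22 Å for C9-C4 and 2.23 Å for O3-C1 at the transition state. The closed ring has a C9-C4 distance of 1.51 Å at the product end of the path and an O3-C1 distance of 1.36 Å.

Now the bond orders. The bond orders are of Wiberg's kind, in the IAO basis and the charges are IAO charges, at B3LYP-D3(BJ)/def2-SVP. The new bonds show a bond order of 0.33 for C9-C4 at the transition state and a bond order of 0.26 for O3-C1. The two drawn multiple bonds show a bond order of 1.32 for C9-S7 and a bond order of 2.40 for C4-C1. Which of the two new bonds has come further? C9-C4 has made 33% of its change in bond order, and O3-C1 has made 24% of its change in bond order. The two forming bonds have made 28% of their change in bond order on average, and this is an early transition state. Along the path, the path has a single stage. The saddle point has a single imaginary frequency of 405i cm-1, and C9-C4 makes up 64% of the stretching of the two forming bonds in the imaginary mode.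

For the electrons, partner B has given up 0.05 e of charge at the transition state, and partner A has taken up 0.05 e of charge at the transition state.

How high is the climb? The setting, unless another is named: electronic energy, ωB97M-V/def2-TZVP//B3LYP-D3(BJ)/def2-SVP, the gas phase, with a barrier measured from the separated molecules. The calculation gives a barrier that comes to 21.1 kcal/mol above the separated molecules, in electronic energy at ωB97M-V/def2-TZVP//B3LYP-D3(BJ)/def2-SVP in the gas phase. And the cost of bending? The 11.7 kcal/mol of electronic energy to distort partner A, the 13.0 kcal/mol of electronic energy to distort partner B and the electronic interaction energy of -13.5 kcal/mol between them add up to the barrier of 11.2 kcal/mol in electronic energy above the separated molecules at B3LYP-D3(BJ)/def2-SVP in the gas phase.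

Where does the step end? It closes at a -59.4 kcal/mol reaction energy between the separate, relaxed molecules of the two sides, in electronic energy at ωB97M-V/def2-TZVP//B3LYP-D3(BJ)/def2-SVP in the gas phase.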